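`CC[N+:1](=[CH2:5])[O-:3].C/[N:7]=[CH:8]/CC(F)(F)F`

Five atoms make up the ring in which the bonds change: C5, N1 and O3 of one partner, N7 and C8 of the other. The step as drawn: `CC[N+:1](=[CH2:5])[O-:3].C/[N:7]=[CH:8]/CC(F)(F)F>>CC[N:1]1[CH2:5][N:7](C)[C@@H:8](CC(F)(F)F)[O:3]1`.

As drawn, from left to right, this step is a 1,3-dipolar cycloaddition of a nitrone to an imine.

Reading the structures, for later. The nitrone `[CH2:5]=[N+:1]([O-:3])CC` has an ethyl group on N1, which bears the formal plus charge. O3 bears the formal minus charge, and C5 is a methylene end, double bonded to N1. The imine `C/[N:7]=[CH:8]/CC(F)(F)F` has a methyl group on N7, and N7 is double bonded to C8. C8 carries one hydrogen and a methylene with a trifluoromethyl group on it.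

The nitrone brings the three-atom chain C5, N1, O3, and the imine brings N7 and C8. Two bonds form: C5-N7 closes one side of the ring and O3-C8 closes the other. C5-N1 drops to a single bond, and N7-C8 drops to a single bond. In the drawn product `CC[N:1]1[CH2:5][N:7](C)[C@@H:8](CC(F)(F)F)[O:3]1` the ring has five members, with the ethyl group still on N1, the methyl group still on N7, and the side chain still on C8. The transition state here is the exo one, with the methyl group on N7 pointing away from the dipole's middle atom, N1.

Energies next, with one convention for all of them: barriers are counted from the complex of the two partners; unless something else is named they are given in electronic energy, in the gas phase, at B3LYP-D3(BJ)/def2-SVP. For the bonds, the bond orders are of Wiberg's kind, in the IAO basis.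

On the computed path, look at C5 with N7 and O3 with C8. 1% into the stretch of the path in which the bonds change, the electronic energy at B3LYP-D3(BJ)/def2-SVP in the gas phase stands at 7.1 kcal/mol above the complex of the two partners; C5-N7 is 2.78 Å long (bond order 0.04), O3-C8 is 2.49 Å long (0.06).

Where does the transition state lie? The transition state lies at 60% of the stretch of the path in which the bonds change.

How high does it stand? The climb comes out as a barrier in electronic energy above the complex of the two partners at B3LYP-D3(BJ)/def2-SVP in the gas phase that comes to 19.7 kcal/mol. Alongside it stands a barrier in electronic energy above the complex of the two partners at ωB97M-V/def2-TZVP//B3LYP-D3(BJ)/def2-SVP in the gas phase that comes to 20.8 kcal/mol.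

How far have the two forming bonds come at that saddle point? The two forming bonds have made 44% of their change in bond order at the transition state, on average: by that measure (under 40% early, over 60% late) it is central; where it lies on the way, in per cent of the stretch, is another measure.

Do O3-C8 and C5-N7 change together or one after the other? Along the path O3-C8 and C5-N7 change together. Along the path the bonds change in one stage.

Back to the same two pairs of atoms, C5 with N7 and O3 with C8, now toward the close of the stretch. 96% into the stretch of the path in which the bonds change, the electronic energy at B3LYP-D3(BJ)/def2-SVP in the gas phase stands at 4.6 kcal/mol below the complex of the two partners; C5-N7 is 1.57 Å long (bond order 0.91), O3-C8 is 1.56 Å long (0.86).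

At 96% of that stretch the path is not yet at its end: the energy there lies 10.3 kcal/mol above the minimum at the product end of the path. The calculation gives a reaction energy in electronic energy between the minima at the two ends of the path at B3LYP-D3(BJ)/def2-SVP in the gas phase that comes to -14.9 kcal/mol.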